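`C[N-:9][N+:8]#[C:4]c1cccc(Cl)c1.C[N:3]=[CH2:7]`

Five atoms make up the ring in which the bonds change: N9, N8 and C4 from one reactant, N3 and C7 from the other. The step as drawn is `C[N-:9][N+:8]#[C:4]c1cccc(Cl)c1.C[N:3]=[CH2:7]>>C[N:9]1[N:8]=[C:4](c2cccc(Cl)c2)[N:3](C)[CH2:7]1`. The step drawn here, read from left to right, is a 1,3-dipolar cycloaddition of a nitrile imine to an imine.

In `C[N-:9][N+:8]#[C:4]c1cccc(Cl)c1` the chain starts at N9, which bears a methyl group and a formal negative charge. N9 is joined to N8, which bears a formal positive charge and is triply bonded to C4. C4 in turn carries an aryl ring with chlorine at a meta position. In `[CH2:7]=[N:3]C`, N3 bears a methyl group and is doubly bonded to C7, a methylene end. Two bonds form: C4-N3 and N9-C7. N3-C7 drops to a single bond, and C4-N8, triple on the left, is drawn double on the right. C7 ends up bonded to both N3 and N9, and each of these two nitrogens keeps its methyl group. The product `CN1CN(C)C(c2cccc(Cl)c2)=N1` contains a ring of five atoms and carries no formal charges.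

The drawing leaves open where the transition state lies, how high it stands, and in what order the new bonds change. Answers to these come from the calculation. Unless something else is named, an energy here is an electronic energy at B3LYP-D3(BJ)/def2-SVP in the gas phase and a barrier is counted from the complex of the two partners. The bond orders are of Wiberg's kind, in the IAO basis.

Where does the transition state lie? The transition state lies at 23% of the stretch of the path in which the bonds change. The pairs to look at are C4 with N3 and N9 with C7: the point at 23% of the stretch of the path in which the bonds change has an electronic energy at B3LYP-D3(BJ)/def2-SVP in the gas phase of 6.2 kcal/mol above the complex of the two partners, with 2.16 Å for C4-N3 (bond order 0.25), 2.51 Å for N9-C7 (0.16).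

How high is the barrier? The climb comes out as a 6.2 kcal/mol barrier above the complex of the two partners, in electronic energy at B3LYP-D3(BJ)/def2-SVP in the gas phase, beside a 7.8 kcal/mol barrier above the complex of the two partners, in electronic energy at ωB97M-V/def2-TZVP//B3LYP-D3(BJ)/def2-SVP in the gas phase.

Is this transition state early or late? Early or late is judged here by the bond orders: on average the two forming bonds have come 19% of their way at the transition state (early under 40%, late over 60%), which makes it early; the place on the way, in per cent of the stretch, is a second measure.

Do the two new bonds change together or one after the other? Along the path C4-N3 changes before N9-C7. C4-N3 has made half of its change by 37% of the stretch of the path in which the bonds change, and N9-C7 has made half of its change by 65% of that stretch. The path runs in two stages through a single transition state, with no minimum between them.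

C4-N3 and N9-C7 are again the bonds to look at: the point at 49% of the stretch of the path in which the bonds change has an electronic energy at B3LYP-D3(BJ)/def2-SVP in the gas phase of 8.9 kcal/mol below the complex of the two partners, with 1.62 Å for C4-N3 (bond order 0.84), 2.29 Å for N9-C7 (0.39). From the point at 49% of that stretch the energy has 45.5 kcal/mol yet to fall to the minimum at the product end of the path. The step as a whole has a -54.4 kcal/mol reaction energy between the minima at the two ends of the path, in electronic energy at B3LYP-D3(BJ)/def2-SVP in the gas phase.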